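Question: for the fragmentation `[H]/N=[C:2]1/[NH:5][C:1](=O)O[CH2:6]1>>O=[C:1]1O[CH2:6]1.N=[C:2]=[NH:5]`, which bonds change, how far has each come at the saddle point, and how high is the barrier?

The reactant `[H]/N=[C:2]1/[NH:5][C:1](=O)O[CH2:6]1` is a five-membered ring made of C1, the ring oxygen, C6, C2 and N5. C1 carries a carbonyl oxygen outside the ring and is flanked by the ring oxygen and N5. C2 carries an imine nitrogen outside the ring and is flanked by N5 and the methylene carbon C6. C6 in turn is bonded to the ring oxygen. The products are the three-membered ring `O=[C:1]1O[CH2:6]1` and the open fragment `N=[C:2]=[NH:5]`.

Setting the two sides next to each other gives the list of changes. C6-C1 forms, which closes the three-membered ring of C1, the ring oxygen and C6. C6-C2 breaks and N5-C1 breaks, which releases C2 and N5 with the imine nitrogen as the second product. N5-C2, drawn single in the reactant, rises to a double bond. The four reacting atoms C1, C6, C2 and N5 form a four-membered ring at the transition state.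

What are the distances in that ring? The calculation gives 1.70 Å for C6-C1 and 2.43 Å for C6-C2 and 1.55 Å for N5-C1 at the transition state.

How far has each bond changed there? For what follows, charges are IAO charges and bond orders are Wiberg bond orders in the IAO basis, at B3LYP-D3(BJ)/def2-SVP on the data set's geometries. The calculation gives a C6-C1 bond order of 0.56 at the transition state, a C6-C2 bond order of 0.15 and an N5-C1 bond order of 0.72. Converted into shares of the change, C6-C2 stands at 84% of its change in bond order, and C6-C1 stands at 59% of its change in bond order. For the remaining breaking bond, N5-C1 stands at 36% of its change in bond order. Of the two breaking bonds, C6-C2 is further along than N5-C1 at the transition state. What of the bond that stays within the open fragment? The calculation finds an N5-C2 bond order of 1.52 at the transition state.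

How is charge spread over the four atoms while C6 is held by so weak a bond to C2? The calculation gives C6 with a charge of -0.25 e and C2 with a charge of 0.38 e, and beside them N5 with a charge of -0.30 e and C1 with a charge of 0.55 e.

Which side does the saddle point look like? By the calculation, on average the three forming and breaking bonds stand at 60% of their change in bond order, and the saddle point is central.

Now the energies. The convention is this: unless something else is named, an energy here is an electronic energy at B3LYP-D3/TZVP in the gas phase, and a barrier is counted from the reactant as the data set optimised it on its own. The energies are the RGD1 data set's own, at B3LYP-D3/TZVP; the set assigned the saddle point to this reaction with a trained classifier and reports no path followed from it at a DFT level; bond orders and charges are ours, at B3LYP-D3(BJ)/def2-SVP on the data set's geometries. How high is the climb? The calculation gives a barrier of 104.6 kcal/mol in electronic energy at B3LYP-D3/TZVP in the gas phase (above the reactant as the data set optimised it on its own). How do the two sides compare? The calculation gives a reaction energy of 58.7 kcal/mol in electronic energy at B3LYP-D3/TZVP in the gas phase (between the molecules of the two sides, each as the data set optimised it on its own). For the back reaction, in which the two products join to the five-membered ring, it gives a reverse barrier of 46.0 kcal/mol in electronic energy at B3LYP-D3/TZVP in the gas phase (above the separate products, each as the data set optimised it on its own).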